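At the reacting atoms of `C[N+:5](C)([O-:8])[CH2:3]/[CH:6]=[CH:1]/C(F)(F)F>>C[N:5](C)[O:8][C@@H:1](C(F)(F)F)[CH:6]=[CH2:3]`, two methyl groups and O8 sit on N5, and the trifluoromethyl group sits on C1. The step drawn here, read from left to right, is a [2,3]-Meisenheimer rearrangement of an allylic amine oxide. The left-hand molecule is neutral overall and has two formal charges, positive on N5 and negative on O8. Besides the methyl groups and O8, N5 is bonded to the methylene carbon C3. C3 is bonded to C6, and C6 is joined by a double bond, drawn trans, to C1, which also carries one hydrogen. Read along the bonds, O8, N5, C3, C6 and C1 form an unbranched chain of five atoms. On the product side, C1-O8 is a new bond that joins the two ends of this chain, and C3-N5 is gone. C6-C3 rises to a double bond, and C1-C6 drops to a single bond. The right-hand molecule carries no formal charge, and O8 stands between N5 and C1. C3 is now a terminal methylene carbon. C1 bears four different groups: hydrogen, trifluoromethyl, O8 and the vinyl unit of C6 and C3. The drawing gives this stereocentre one defined configuration. Reaction energies are differences between the reactant and the product, each at its lowest located minimum; the two levels differ in how the energy is computed, not in the structures: the geometries are those of B3LYP-D3(BJ)/def2-SVP; electronic energies in the gas phase are used throughout. For this step the calculation gives a reaction energy of -16.6 kcal/mol at B3LYP-D3(BJ)/def2-SVP and of -13.5 kcal/mol at ωB97M-V/def2-TZVP, a shift of +3.1 kcal/mol. In this class, with 91 steps counted, shifts run from +1.3 kcal/mol to +4.1 kcal/mol in eight cases of ten, with a median of +3.3 kcal/mol; not among those counted, this step lies inside that span. For a further step in this class, add 3.3 kcal/mol to the value at B3LYP-D3(BJ)/def2-SVP, and the result estimates that step's reaction energy at ωB97M-V/def2-TZVP, with a margin of 2.0 kcal/mol, as far as that span reaches from the median; that margin is on the change of level alone; 2.0 kcal/mol of margin on a median of 3.3 kcal/mol is more than half: what carries to a further step is the direction of the shift more than its size. Worked on this step, -16.6 kcal/mol plus 3.3 kcal/mol makes -13.3 kcal/mol, against -13.5 kcal/mol at ωB97M-V/def2-TZVP; the two values lie 0.2 kcal/mol apart, inside the margin; taken over unchanged, the value at B3LYP-D3(BJ)/def2-SVP would lie 3.1 kcal/mol from the one at ωB97M-V/def2-TZVP.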